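Which end of this nitrile sulfide bonds to which carbon of isobutylene, and how high is the barrier each way?

Good question, and the place to begin is the two drawings. In `Fc1ccccc1[C:8]#[N+:3][S-:9]` a chain of three atoms runs C8, N3, S9. C8 carries a benzene ring with a fluorine on the ring position next to the point of attachment. N3 sits in the middle with the positive charge, and S9 is a bare end with the negative charge. In `C[C:4](C)=[CH2:5]` the double bond joins C4 and C5. C4 bears two methyl groups, and C5 is a methylene end.

Each partner has two different ends, so two ways of joining exist. One of them, the substituted carbon at sulfur path, makes the new bonds C8-C5 and S9-C4 and gives `C[C:4]1(C)[CH2:5][C:8](c2ccccc2F)=[N:3][S:9]1`. The rival, the substituted carbon at carbon path, makes C8-C4 and S9-C5 and gives `C[C:4]1(C)[CH2:5][S:9][N:3]=[C:8]1c1ccccc1F`. Both products are five-membered rings. In each of them N3 stays bonded to C8 and S9, the C8-N3 triple bond drops to a double bond, and the C4-C5 double bond drops to a single bond. The two rings differ in where the two methyl groups end up: on the carbon bonded to S9 in one, on the carbon bonded to C8 in the other.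

What would one expect from the structures alone? The forecaster judged that isobutylene would be the electron-rich partner, and it reasoned that its filled orbital would meet the empty orbital of the dipole. The forecaster reasoned that the filled orbital should have its large lobe on C5 and that the empty one should sit mainly on C8. The forecaster reasoned that matching these lobes would pair C8 with C5 and leave S9 for C4. The forecaster argued that joining the aryl-bearing C8 to the dimethyl-bearing C4 would make a tight approach. A bare S9 should accept the two methyl groups on C4 more easily. The forecaster reasoned that these two arguments would pull the same way. The forecaster expected that the substituted carbon at sulfur path would have the lower barrier, and it guessed a figure for the gap.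

Now the energies: what follows is electronic energy at ωB97M-V/def2-TZVP on geometries from B3LYP-D3(BJ)/def2-SVP in the gas phase wherever nothing else is named, with each barrier counted from the separated molecules. Take the two barriers. The blind forecast that the substituted carbon at sulfur path would have the lower barrier holds: the barrier in electronic energy above the separated molecules at ωB97M-V/def2-TZVP//B3LYP-D3(BJ)/def2-SVP in the gas phase on the substituted carbon at sulfur path, 11.5 kcal/mol, is lower than that on the substituted carbon at carbon path, 12.9 kcal/mol. The blind forecast of 3.5 kcal/mol for the gap by which the substituted carbon at sulfur path would lie below the other, both barriers taken in electronic energy above the separated molecules at ωB97M-V/def2-TZVP//B3LYP-D3(BJ)/def2-SVP in the gas phase, came out 2.1 kcal/mol too large. Written as a difference, the barrier in electronic energy above the separated molecules at ωB97M-V/def2-TZVP//B3LYP-D3(BJ)/def2-SVP in the gas phase of the substituted carbon at carbon path lies 1.4 kcal/mol above that of the substituted carbon at sulfur path. The substituted carbon at sulfur path is favoured over the substituted carbon at carbon path, of the paths computed. For comparison, the barrier in electronic energy above the separated molecules at B3LYP-D3(BJ)/def2-SVP in the gas phase on the substituted carbon at carbon path, 9.0 kcal/mol, is higher than that on the substituted carbon at sulfur path, 6.7 kcal/mol. Turning to the products, the reaction energy in electronic energy between the separate, relaxed molecules of the two sides at ωB97M-V/def2-TZVP//B3LYP-D3(BJ)/def2-SVP in the gas phase on the substituted carbon at sulfur path, -51.9 kcal/mol, is lower than that on the substituted carbon at carbon path, -48.3 kcal/mol.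

Now let us look at the transition states, with one convention in place: charges are IAO charges and bond orders are Wiberg bond orders in the IAO basis, at B3LYP-D3(BJ)/def2-SVP. Look at the forming bonds: the optimised structure has lengths of 2.23 Å for C8-C5 and 2.83 Å for S9-C4 at the transition state of the substituted carbon at sulfur path. The rival saddle point has lengths of 2.29 Å for C8-C4 and 2.62 Å for S9-C5 at the transition state of the substituted carbon at carbon path, and at the transition state of the substituted carbon at carbon path, S9-C5 and C8-C4 are about equally far along. The transition state is early in both paths.

Next come the charges at these two saddle points. On the aryl-bearing carbon, the charge on C8 at the transition state of the substituted carbon at sulfur path, 0.11 e, and that at the transition state of the substituted carbon at carbon path, 0.09 e, are about the same. At the other end of the dipole, the charge on S9 at the transition state of the substituted carbon at sulfur path, 0.01 e, is more negative than that at the transition state of the substituted carbon at carbon path, 0.06 e.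

Does the charge on S9 at the transition state go along with the barrier here?

In this pair the lower barrier in electronic energy above the separated molecules at ωB97M-V/def2-TZVP//B3LYP-D3(BJ)/def2-SVP in the gas phase goes with the less positive charge on S9 at the transition state.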